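Which bonds have to be made and which broken in `CC(=O)[C:3]#[N+:1][O-:9].c1ccc([C:4]#[CH:7])nc1>>CC(=O)[c:3]1[n:1][o:9][cH:7][c:4]1-c1ccccn1`?

Of bonds that break outright the drawing has none; C3-C4 and O9-C7 are the two to make. The step drawn here, read from left to right, is a 1,3-dipolar cycloaddition of a nitrile oxide to an alkyne.

In the nitrile oxide, C3 carries an acetyl group and is triple-bonded to N1, which bears a positive formal charge and is joined to O9, which bears a negative one. The alkyne is a pyridine with an ethynyl group on the ring carbon next to the ring nitrogen: C4 is the alkyne carbon attached to the pyridine, and C7 is the terminal carbon with its hydrogen. The product is a neutral five-membered ring of C3, N1, O9, C7 and C4, with no formal charges left on N1 and O9. In it the acetyl group stands on C3, the pyridine ring on C4 next to it, and the hydrogen on C7. C3-N1 and C4-C7, each triple as drawn in its reactant, are ring bonds of the product.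

Nothing was optimised in a solvent model: the gas-phase geometries are kept, and the energy in such a model is computed on them as they are; the barriers told here are electronic energies, all at B3LYP-D3(BJ)/def2-SVP; every barrier is taken from the separated molecules. This step has a barrier of 8.6 kcal/mol in the gas phase and one of 11.9 kcal/mol in a conductor-like polarizable continuum model of acetonitrile: the change of medium shifts the barrier by +3.3 kcal/mol. Among the steps counted for the class, 285 in all, a median shift of +2.0 kcal/mol is found, and a span of +1.1 kcal/mol to +2.9 kcal/mol for eight of ten; this step is one of the counted; it lies above that span. Where a further step of this class comes in, its barrier in the gas phase plus 2.0 kcal/mol stands for the one in the conductor-like model of acetonitrile, in most cases within 0.9 kcal/mol, the span's greatest distance from the median; that margin is on the change of medium alone. Carried out on this step, the rule gives 8.6 kcal/mol plus 2.0 kcal/mol, that is 10.6 kcal/mol; the barrier computed in the conductor-like model of acetonitrile is 11.9 kcal/mol, and that leaves 1.3 kcal/mol, outside the margin; with nothing added the gap would be 3.3 kcal/mol.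

How often such an estimate holds was counted on some computed cases of the class; for further cases it may hold less often.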